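Read the starting material `C#C/[C:6](C)=[C:1](/C)[O:2][NH2:7]` from the oxygen outward. O2 carries an amino group, N7 with its hydrogens, and is bound on its other side to the alkene carbon C1, which also bears a methyl group. The other alkene carbon, C6, holds a second methyl group and a terminal alkynyl group. In the product `[H]/[N:7]=[O+:2]/[C-:1](C)[C@@H:6](C)C#C` one hydrogen of the amino group, H7, has moved to C6. Two bonds to hydrogen are involved: N7-H7 breaks and C6-H7 forms. As drawn, the product has a nitrogen-oxygen double bond, a positive formal charge on O2 and a negative one on C1, and the link from C1 to C6 is a single bond. The reacting atoms H7, N7, O2, C1 and C6 make up a ring of five atoms at the transition state.

What would one say from the drawings alone? The forecaster reasoned that a charge-separated product in the gas phase should lie high above the neutral starting material, so it expected a late transition state. It thought that in a hydrogen migration the bond to the departing atom should stretch first, so that the cleavage of N7-H7 would come before the making of C6-H7. The forecaster argued that a high-lying product and the lack of any counterbalancing stabilisation should make the barrier large. It expected the hydrogen to move continuously through a single transition state with no intermediate, so one stage.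

Now follow the hydrogen along the computed path. Two conventions are needed beforehand: charges are IAO charges and bond orders are Wiberg bond orders in the IAO basis, and unless something else is named, an energy here is an electronic energy at B3LYP-D3(BJ)/def2-SVP in the gas phase, and a barrier is counted from the minimum at the reactant end of the path.

The place to look on the reactant side is H7 and its distances to the two atoms it travels between. 27% into the stretch of the path in which the bonds change, the electronic energy at B3LYP-D3(BJ)/def2-SVP in the gas phase stands at 29.7 kcal/mol above the minimum at the reactant end of the path; C6-H7 is 1.78 Å long (bond order 0.10), N7-H7 is 1.05 Å long (0.80).

Next comes the question of where the top of the path lies. In the calculation, the transition state comes at 52% of the stretch of the path in which the bonds change. Regarding its position, the blind forecast that the transition state would be late does not hold: judged by how far the bond changes have come, the transition state is central.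

How high is that top? The path has a barrier in electronic energy above the minimum at the reactant end of the path at B3LYP-D3(BJ)/def2-SVP in the gas phase that comes to 45.6 kcal/mol. A single-point energy on the same geometries gives a barrier in electronic energy above the minimum at the reactant end of the path at ωB97M-V/def2-TZVP//B3LYP-D3(BJ)/def2-SVP in the gas phase that comes to 48.2 kcal/mol. As for the height, the blind forecast of 45.0 kcal/mol for the barrier in electronic energy above the minimum at the reactant end of the path at B3LYP-D3(BJ)/def2-SVP in the gas phase was 0.6 kcal/mol too low, which counts as a hit.

Then there is the sequence of the two bonds to H7. N7-H7 is half changed at 48% of the stretch of the path in which the bonds change, and C6-H7 is half changed at 49% of that stretch. The blind forecast that N7-H7 would change before C6-H7 along the path does not hold: along the path N7-H7 and C6-H7 change together.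

On the number of stages, the forecast that the path would run in one stage holds: the path runs in one stage.

What remains is the product end, where the thing to check is again how H7 stands to N7 and to C6, and what the energy is there. 98% into the stretch of the path in which the bonds change, the electronic energy at B3LYP-D3(BJ)/def2-SVP in the gas phase stands at 36.0 kcal/mol above the minimum at the reactant end of the path; C6-H7 is 1.14 Å long (bond order 0.82), N7-H7 is 2.02 Å long (0.08).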